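Two bonds form in `C[C:4](C)=[S+:9][O-:6].Brc1ccc([C:3]#[CH:2])cc1>>C[C:4]1(C)[S:9][O:6][CH:2]=[C:3]1c1ccc(Br)cc1`, C4-C3 and O6-C2, and as drawn no pair of atoms comes apart. The step drawn here, read from left to right, is a 1,3-dipolar cycloaddition of a sulfine (a thiocarbonyl oxide) to an alkyne. The sulfine on the left is a chain of three atoms, C4, S9 and O6. C4 carries two methyl groups and is double-bonded to S9; S9 bears a positive formal charge and O6, at the end of the chain, a negative one. The alkyne is a terminal one: C2 carries a hydrogen, C3 carries a phenyl ring with a bromine para to the alkyne, and a triple bond joins the two carbons. On the right stands one molecule, with no formal charge on any atom and a five-membered ring of C4, S9, O6, C2 and C3. C4-S9 drops to a single bond, and C3-C2 is a double bond in the ring. The methyl-bearing end of the chain is joined to the carbon bearing the aryl ring, and the oxygen end to the carbon bearing the hydrogen. The two levels differ in how the energy is computed, not in the structures: the geometries are those of B3LYP-D3(BJ)/def2-SVP; reaction energies are differences between the separate, relaxed molecules of the two sides; the comparison is of electronic energies in the gas phase. For this step the calculation gives a reaction energy of -56.2 kcal/mol at B3LYP-D3(BJ)/def2-SVP and of -45.4 kcal/mol at ωB97M-V/def2-TZVP, a shift of +10.8 kcal/mol. Within the class, over 679 counted steps, shifts run from +9.0 kcal/mol to +13.7 kcal/mol in eight cases of ten, with a median of +11.6 kcal/mol; this step, one of those counted, lies inside that span. For a further step in this class, add 11.6 kcal/mol to its reaction energy at B3LYP-D3(BJ)/def2-SVP to estimate the one at ωB97M-V/def2-TZVP, allowing 2.6 kcal/mol (how far that span reaches from its median); that margin is on the change of level alone. Applied to this step, the rule turns -56.2 kcal/mol into -44.6 kcal/mol (plus 11.6 kcal/mol), where ωB97M-V/def2-TZVP gives -45.4 kcal/mol; the difference, 0.8 kcal/mol, is inside the margin.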